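Pair to keep for later: `CO[C@@H:7]1[C:5](=O)[CH:6]=[C:2]1O[Si](C)(C)C>>CO/[CH:7]=[C:2](/O[Si](C)(C)C)[CH:6]=[C:5]=O` and `CCC[C:2]1=[CH:6][C:5](=O)[C@H:7]1OC>>CCC/[C:2]([CH:6]=[C:5]=O)=[CH:7]/OC`. The pair shown is made of two reactions of a single class: from left to right as drawn, an electrocyclic ring opening of a cyclobutenone to a vinylketene each time.

One swap separates the two: the group on C2 is trimethylsiloxy in the trimethylsiloxy member and propyl in the propyl member. On the left-hand side, both members have a four-membered carbon ring of C2, C6, C5 and C7. C5 is the ketone carbon, C6 is double-bonded to C2, and C7 carries the methoxy group and is joined to both C5 and C2. On the right-hand side, both members have an open chain running C7, C2, C6, C5, ending in the ketene unit, where C5 keeps its oxygen. The bond changes are the same in each member. C5-C7 breaks, which removes the ring. C5-C6 rises to a double bond. C2-C7 rises to a double bond. C6-C2 drops to a single bond. On the left, the swapped group sits on a ring atom of the carbon-carbon double bond. On the right, it sits on the inner chain atom C2, again at a double bond. Either way, it stands directly on an atom whose bonds change, and that atom is a neighbour of C7, one end of the broken bond.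

Both reaction energies are defined alike: the difference between the reactant and the product, each at its lowest located minimum, with the left-hand side subtracted; lower means further towards the negative; at 1.0 kcal/mol or less apart, two reaction energies are too close to call; the four reaction energies are electronic energies, computed for the gas phase; at neither level is a structure relaxed again: reactants and products stand as optimised at B3LYP-D3(BJ)/def2-SVP. At M06-2X/def2-TZVP the trimethylsiloxy member shows a reaction energy of 2.8 kcal/mol, the propyl member one of -5.5 kcal/mol; the propyl member's reaction energy is the lower of the two, by 8.3 kcal/mol. The trimethylsiloxy member's reaction energy at ωB97M-V/def2-TZVP amounts to 5.5 kcal/mol, the propyl member's to -2.8 kcal/mol; the two differ by 8.3 kcal/mol, with the propyl member the lower. The difference, the propyl member's reaction energy less the trimethylsiloxy member's, is itself a reaction energy: that of a formal exchange, the propyl member's reaction run forwards and the trimethylsiloxy member's run backwards. The step from M06-2X/def2-TZVP to ωB97M-V/def2-TZVP changes the reaction energy of the trimethylsiloxy member by +2.7 kcal/mol and that of the propyl member by +2.7 kcal/mol; the difference is -8.3 kcal/mol both times: unchanged to the tenth. Within the class (350 counted pairs from 307 reactions), by size, reaction energies shift by 2.4 kcal/mol in the median and differences change by 0.3 kcal/mol; eight in ten differences change by no more than 0.6 kcal/mol; 247 pairs can be ranked at M06-2X/def2-TZVP, and at ωB97M-V/def2-TZVP the ranking is unchanged in 229, reversed in none and lost, as too close, in 18; this pair is part of that count. Looking ahead to the next pair of this class, take the difference as it stands at M06-2X/def2-TZVP and use that value at ωB97M-V/def2-TZVP: eight pairs out of ten stay within 0.6 kcal/mol; the ranking is kept in 229 of 247 ranked pairs; the 0.3 kcal/mol of a difference compares with 2.4 kcal/mol for a reaction energy on its own: at least double; the 0.6 kcal/mol reflects how the differences scatter, not how accurate either level is. In this pair the difference is the same to the tenth at both settings, within the rule's 0.6 kcal/mol; at M06-2X/def2-TZVP as at ωB97M-V/def2-TZVP, the lower reaction energy belongs to the propyl member.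

How often such an estimate holds was counted on some computed cases of the class; for further cases it may hold less often.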